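Take a look at what sits at the reacting atoms in `CC[C:2]1(CC)[CH:3]=[CH:8][CH:1]=[CH:5][CH2:6][S:10]1(=O)=O>>CC[C:2](CC)=[CH:3]/[CH:8]=[CH:1]\[CH:5]=[CH2:6].O=[S:10]=O`: C2 carries two ethyl groups, C6 carries two hydrogens, and S10 carries two doubly bonded oxygens. Next to C2 stands C3, and next to C6 stands C5; each of these two carbons carries one hydrogen and belongs to a double bond. As drawn, from left to right, this step is a cheletropic loss of sulfur dioxide from a 2,7-dihydrothiepine 1,1-dioxide to a hexa-1,3,5-triene whose middle double bond is cis along the chain. What stands on the left? One molecule, a seven-membered ring of six carbons and one sulfur, with S10 bonded to both C2 and C6. And on the right? Two molecules: an open chain of six carbons with three double bonds, running from C2 to C6, and sulfur dioxide, which is S10 with its two oxygens. Which bonds are gone? C2-S10 breaks and C6-S10 breaks, and S10 has no carbon partner on the right. What is new in the chain? C2-C3, C8-C1 and C5-C6 each rises to a double bond, while C3-C8 and C1-C5 each drops to a single bond. C6 is now a methylene end, and C2 is the chain end with the two ethyl groups. Both levels are run on one set of geometries, from B3LYP-D3(BJ)/def2-SVP; the comparison is of electronic energies in the gas phase; each reaction energy is taken between the separate, relaxed molecules of the two sides. This step's reaction energy is 10.5 kcal/mol at B3LYP-D3(BJ)/def2-SVP and 16.0 kcal/mol at ωB97M-V/def2-TZVP: a shift of +5.5 kcal/mol. For this class (137 counted steps), the shift has its median at +7.2 kcal/mol; +5.3 kcal/mol to +8.6 kcal/mol holds eight of ten; among those counted, this step lies inside that span. For a further step in this class, add 7.2 kcal/mol to the value at B3LYP-D3(BJ)/def2-SVP, and the result estimates that step's reaction energy at ωB97M-V/def2-TZVP, give or take 1.9 kcal/mol, that span's farthest reach from its median; the margin tells how well the one level can stand in for the other in this class, not how accurate either is. This step by the rule: 10.5 kcal/mol plus 7.2 kcal/mol comes to 17.7 kcal/mol; at ωB97M-V/def2-TZVP the calculation gives 16.0 kcal/mol; the difference, 1.7 kcal/mol, is inside the margin.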